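`CC(C)(C)[C@@H:4](C)[C:8](=O)[N:9]=[N+:3]=[N-:2]>>CC(C)(C)[C@@H:4](C)[N:9]=[C:8]=O.[N:3]#[N:2]`

`COC(=O)[C@H:4](C)[C:8](=O)[N:9]=[N+:3]=[N-:2]>>COC(=O)[C@H:4](C)[N:9]=[C:8]=O.[N:3]#[N:2]`

Taken from left to right as drawn, each of the two reactions is a Curtius rearrangement.

The two structures differ in a single group, the one on C4: a tert-butyl group in the tert-butyl member, a methoxycarbonyl group in the methoxycarbonyl member. On the left-hand side of each reaction stands one molecule, an acyl azide, in which C4 is bonded to the carbonyl carbon C8, C8 to N9, and N9 to the chain of N3 and N2. On the right-hand side stand two molecules: an isocyanate, with N9 between C4 and C8, and dinitrogen, made up of N3 and N2. In both members the right-hand side has one new bond, C4-N9, and two bonds are gone, C4-C8 and N9-N3. C8-N9, a single bond on the left, rises to a double bond on the right. N3-N2, drawn double on the left, is triple in the dinitrogen. On each side the changed group is attached to C4, itself an atom whose bonds change: on the left-hand side C4 carries it beside C8, on the right-hand side beside N9. On the left-hand side the group is further off from N9-N3, separated from N3 by C4, C8 and N9.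

One definition serves both members: right-hand side less left-hand side, taken between the separate, relaxed molecules of the two sides; two reaction energies within 1.0 kcal/mol of each other are too close to call; otherwise the more negative one is named as the lower; the four reaction energies are computed at B3LYP-D3(BJ)/def2-SVP for the gas phase; neither kind of energy has structures of its own: structures and harmonic frequencies are those of B3LYP-D3(BJ)/def2-SVP; free energy is meant at 298.15 K, with each molecule as an ideal gas at 1 atm; two product molecules have more free motion than the one reactant had, and only the free energy counts that gain of entropy.

The tert-butyl member has a reaction energy of -45.7 kcal/mol in electronic energy, the methoxycarbonyl member one of -45.2 kcal/mol: a difference of 0.5 kcal/mol, too close to call.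

In free energy the tert-butyl member shows a reaction energy of -58.9 kcal/mol, the methoxycarbonyl member one of -57.2 kcal/mol: a difference of 1.7 kcal/mol, and the tert-butyl member lies lower.

The methoxycarbonyl member's reaction energy less the tert-butyl member's equals the energy of an exchange on paper, in which the methoxycarbonyl member's reaction runs forwards and the tert-butyl member's backwards.

From electronic energy to free energy, -13.2 kcal/mol is the shift of the tert-butyl member's reaction energy and -12.0 kcal/mol that of the methoxycarbonyl member's; with its sign, the difference is +0.5 kcal/mol before and +1.7 kcal/mol after the change, 1.2 kcal/mol apart.

From 203 reactions of this class 297 pairs were formed and counted: 0.4 kcal/mol is the median size of a difference's change, 12.7 kcal/mol that of a reaction energy's shift; in eight pairs out of ten the change is 0.8 kcal/mol or less; of 148 pairs with a lower member in electronic energy, that member is still the lower in free energy in 126, the other one in none, and the call is too close in 22; this pair is one of the pairs counted for the class.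

In the case of one more pair from this class, the difference in electronic energy is kept as the estimate in free energy, with 0.8 kcal/mol either way covering eight cases out of ten; the lower member stays the lower in 126 of 148 pairs that can be ranked; a difference changes by 0.4 kcal/mol in the median, a reaction energy on its own shifts by 12.7 kcal/mol: at least twice as much; the 0.8 kcal/mol reflects how the differences scatter, not how accurate the harmonic treatment is.

Carried over unchanged, this pair's difference would be off by 1.2 kcal/mol, outside the 0.8 kcal/mol allowed; and a ranking is possible in free energy (the tert-butyl member lower) but not in electronic energy.

How often such an estimate holds was counted on some computed cases of the class; for further cases it may hold less often.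

B3LYP-D3(BJ)/def2-SVP puts the electronic reaction energies too high: on the same geometries ωB97M-V/def2-TZVP gives -54.8 kcal/mol for the tert-butyl member and -54.7 kcal/mol for the methoxycarbonyl member.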